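The forecaster pictured a linear chain of three atoms meeting a double bond in the step drawn as `[CH:3]#[N+:5][S-:7].C[C:2](C)=[CH:1]c1ccncc1>>C[C:2]1(C)[S:7][N:5]=[CH:3][C@@H:1]1c1ccncc1`. As drawn, from left to right, this step is a 1,3-dipolar cycloaddition of a nitrile sulfide to an alkene. Partner A is `[CH:3]#[N+:5][S-:7]`, which bears C3, N5 and S7, and partner B is `C[C:2](C)=[CH:1]c1ccncc1`, which bears C1 and C2.

Which new contact should be the tighter one at the transition state? The forecaster reasoned that C3 carried the electrophilic character of the chain. It reasoned that S7 was the soft end. The forecaster thought that the two methyl groups on C2 would push electron density toward C1. It expected C3 to pair with that nucleophilic carbon in the more advanced of the two contacts. The contact from S7 to C2 should be markedly longer. The forecaster argued that the large radius of sulfur and the two methyl groups would keep it back.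

How far along the path should the transition state stand? The forecaster judged the chain very reactive. It expected the chain to lose little in distortion on the way up. The forecaster reasoned that two strong sigma bonds would replace weaker pi bonds. It concluded that a step releasing so much energy should have an early transition state.

What barrier should that give? The same reasoning should apply to the barrier as well. The forecaster expected the pyridyl ring to help slightly by lowering the acceptor orbital of the alkene. It expected the two methyl groups on C2 to offset part of that gain.

Now to the energies of the step. Barriers are counted from the complex of the two partners; unless something else is named they are given in electronic energy, in the gas phase, at ωB97M-V/def2-TZVP//B3LYP-D3(BJ)/def2-SVP. How much energy does the whole step release? Across the path lies a reaction energy of -45.0 kcal/mol in electronic energy between the minima at the two ends of the path at ωB97M-V/def2-TZVP//B3LYP-D3(BJ)/def2-SVP in the gas phase. And how high is the climb to the transition state? The calculation gives a barrier of 16.1 kcal/mol in electronic energy above the complex of the two partners at ωB97M-V/def2-TZVP//B3LYP-D3(BJ)/def2-SVP in the gas phase. The blind forecast of 12.0 kcal/mol for the barrier in electronic energy above the complex of the two partners at ωB97M-V/def2-TZVP//B3LYP-D3(BJ)/def2-SVP in the gas phase lies 4.1 kcal/mol under the calculated value.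

Is there a stop on the way up? The path runs in one stage. Its saddle point has a single imaginary frequency of 370i cm-1. Of the stretching of the two forming bonds in the imaginary mode, C3-C1 makes up 81%, and of the stretching of the two forming bonds in the imaginary mode, S7-C2 makes up 19%.

What do the two new contacts measure? The optimised structure has C3-C1 measuring 2.21 Å at the transition state. The forecast of 2.20 Å for C3-C1 is 0.01 Å shorter than the calculated value and counts as a hit. The sulfur contact comes out with S7-C2 measuring 2.84 Å. The forecast of 2.65 Å for S7-C2 is 0.19 Å shorter than the calculated value. For scale, the path ends with C3-C1 measuring 1.52 Å at the product end of the path and S7-C2 measuring 1.88 Å.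

How do the frontier orbitals of the two partners stand? The gap from the HOMO of partner B to the LUMO of partner A at B3LYP-D3(BJ)/def2-SVP, 5.9 eV, is larger than the gap from the HOMO of partner A to the LUMO of partner B at B3LYP-D3(BJ)/def2-SVP, 5.0 eV.

Where does the electron density go? Charges are IAO charges and bond orders are Wiberg bond orders in the IAO basis, at B3LYP-D3(BJ)/def2-SVP. Partner A has taken up 0.03 e of charge at the transition state, and partner B has given up 0.03 e of charge at the transition state. Atom by atom, the sulfur end of the chain shows -0.10 e on S7 at the reactant end of the path and -0.02 e on S7 at the transition state. The carbon end of the chain shows -0.05 e on C3 at the reactant end of the path and -0.04 e on C3 at the transition state.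

How far have the bonds come at the saddle point? The forming bonds appear as C3-C1 with a bond order of 0.29 and S7-C2 with a bond order of 0.22. Inside the two partners the saddle point shows C3-N5 with a bond order of 2.24 and C1-C2 with a bond order of 1.54. C3-C1 stands at 29% of its change in bond order, and S7-C2 stands at 24% of its change in bond order. The two forming bonds have made 27% of their change in bond order on average. The two forming bonds share a synchronicity of 0.90 at the transition state. The blind forecast that the transition state would be early holds: the transition state is early.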